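`C[C@@H]1[C@@H](CO)[C@H:4]2[C:5](=O)[O:7][C@@H:6]1[CH:2]=[CH:3]2>>O=[C:5]=[O:7].C[C@@H]1[C@@H](CO)[CH:4]=[CH:3][CH:2]=[CH:6]1`

`CC[C@H]1[C@H](C)[C@@H:6]2[CH:2]=[CH:3][C@H:4]1[C:5](=O)[O:7]2>>O=[C:5]=[O:7].CC[C@H]1[C@H](C)[CH:6]=[CH:2][CH:3]=[CH:4]1`

As drawn, from left to right, either reaction is a retro-Diels-Alder loss of carbon dioxide from the bicyclic adduct of a 2-pyrone and an alkene.

The hydroxymethyl member and the ethyl member start from the same skeleton: a bicyclic lactone, built on a six-membered carbon ring whose opposite corners are spanned by a lactone bridge. In both, C4 and C6 are the bridgeheads. C4 carries the carbonyl carbon C5, C6 carries the ring oxygen O7, and C5 and O7 are joined to each other. C2 and C3 are joined by the ring's double bond, and a methyl group stands on the saturated ring carbon next to C6. No two atoms that start apart end up bonded. Two bonds break, C4-C5 and C6-O7. O7-C5 rises to a double bond, C4-C3 rises to a double bond, C2-C6 rises to a double bond, and C3-C2 drops to a single bond. The two members differ in one group, on the saturated ring carbon next to C4: the hydroxymethyl member has a hydroxymethyl group there, the ethyl member an ethyl group. That carbon keeps all its bonds, and its neighbour C4 loses one. Each reaction gives carbon dioxide, made of C5, O7 and the carbonyl oxygen, and a cyclohexadiene with its two double bonds conjugated, with the methyl group and the varied group on its two saturated carbons.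

One set of geometries, from the gas phase, serves both media; two barriers that lie 1.0 kcal/mol or less apart count as too close to call; for either member a barrier is the height above the reactant at its lowest located minimum; electronic energy and the level B3LYP-D3(BJ)/def2-SVP apply to every barrier here.

The hydroxymethyl member comes to a barrier of 31.1 kcal/mol in the gas phase, the ethyl member to one of 32.2 kcal/mol: the two lie 1.1 kcal/mol apart, and the hydroxymethyl member has the lower barrier.

The hydroxymethyl member's barrier stands at 28.9 kcal/mol and the ethyl member's at 30.0 kcal/mol in a conductor-like polarizable continuum model of acetonitrile: the hydroxymethyl member has the lower barrier, by 1.1 kcal/mol.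

The hydroxymethyl member's barrier moves by -2.2 kcal/mol from the gas phase to the conductor-like model of acetonitrile, the ethyl member's by -2.2 kcal/mol; the gap, the ethyl member's barrier less the hydroxymethyl member's, stays at +1.1 kcal/mol: unchanged to the tenth.

With 115 pairs of 117 reactions of this class counted, barriers move by 2.1 kcal/mol in the median, gaps by 0.3 kcal/mol, each taken without its sign; in eight of ten pairs the gap moves by 0.5 kcal/mol at most; of the 26 pairs with a called gap in the gas phase the order is the same in the conductor-like model of acetonitrile for 23, the other way round for none and too close to call for 3; this pair is among those counted.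

For a further pair of this class, the gap in the gas phase stands for the gap in the conductor-like model of acetonitrile, give or take 0.5 kcal/mol in eight cases of ten; a single barrier is another matter: its median move, 2.1 kcal/mol, is at least twice the gap's, 0.3 kcal/mol; the 0.5 kcal/mol comes from the spread of the gaps' moves and says nothing of the error of the continuum model.

For this pair the gap's move is 0.0 kcal/mol: within the 0.5 kcal/mol that covers eight cases of ten; and the order stands: the lower barrier is the hydroxymethyl member's in the gas phase and in the conductor-like model of acetonitrile.

How often such an estimate holds was counted on some computed cases of the class; for further cases it may hold less often.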